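What has to be known about `[CH:6]([c:8]1ccc(Oc2ccc(Cl)cc2)cc1)Oc1ccc(Cl)cc1.N#C[CH:9]=[CH2:7]>>c1c(Oc2cc[c:8](cc2)[C@@H:6](Oc2ccc(Cl)cc2)[CH2:7][CH:9]C#N)ccc(c1)Cl`? The forecaster pictured C6 as a benzylic radical carbon bearing an aryloxy oxygen. It reasoned that C6 should attack the terminal carbon C7 of the acrylonitrile. It expected the new radical on C9 to be stabilised by the cyano group. The change drawn is an attack of a carbon radical on an alkene that carries an acceptor group.

How high should the barrier be? The forecaster reasoned that the radical on C6 should be strongly delocalised. It reasoned that one stabilised radical should give way to another, so the driving force should stay moderate and a noticeable intrinsic barrier should remain. It argued that charge transfer from an electron-rich radical to an electron-poor alkene should lower the barrier. It assumed that the acrylonitrile would lie bound against the aryl framework through dispersion and dipole contacts. It expected this contact to be lost or reorganised at the transition state, which should raise the apparent barrier.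

And the forming bond? The forecaster expected C6-C7 to be long at the saddle point, though slightly shorter than with a very reactive radical.

Before any number is trusted, its source has to be known. A neural network potential named OrbMol v2 provided the geometries and energies. The zero is the partners' complex, with gas-phase electronic energy.

How high does the barrier lie, then? The step has a barrier of 9.0 kcal/mol. The blind guess of 12.5 kcal/mol for the barrier came out 3.5 kcal/mol too high. Its energy balance stands at a -14.3 kcal/mol reaction energy, between the two end minima. The start is one located arrangement of the partners, in one conformer, which need not be the lowest.

What happens to the bonds around the new one? The drawn structures answer part of this: C7-C9 drops to a single bond. How far has it changed in each structure? The calculation finds C7-C9 of length 1.33 Å at the reactant end, C7-C9 at 1.37 Å at the transition state and C7-C9 at 1.49 Å at the product end of the path.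

The drawing is silent on C8-C6, which is single on both sides, so only the lengths can speak for it. The optimised structures show C8-C6 of length 1.40 Å at the reactant end of the path, C8-C6 at 1.44 Å at the transition state and C8-C6 at 1.50 Å at the product end of the path.

That leaves the new bond. C6-C7 forms in this step, and what remains to ask is its length in each structure. The product has C6-C7 of length 1.55 Å at the product end of the path, and the saddle point of the step has C6-C7 at 2.19 Å at the transition state. The guess of 2.27 Å for C6-C7 ended up 0.08 Å too long. The potential imitates ωB97M-V in def2-TZVPD.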